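On seeing the two structures, the forecaster thought of a three-atom dipole adding across a carbon-carbon double bond. Partner A is `[CH:9]#[N+:5][CH2-:3]`, which bears C3, N5 and C9, and partner B is `[CH2:7]=[CH:4]C(=O)C(C)(C)C`, which bears C4 and C7. As drawn, the product `CC(C)(C)C(=O)[C@H]1C=NCC1` contains a five-membered ring, and the labelled reaction `[CH:9]#[N+:5][CH2-:3].CC(C)(C)C(=O)[CH:4]=[CH2:7]>>CC(C)(C)C(=O)[C@H:4]1[CH:9]=[N:5][CH2:3][CH2:7]1` names the bonds that close it. C9-C4 forms and C3-C7 forms, so both ends of the three-atom unit become attached to the vinyl group.

The forecaster reasoned that C3 would carry the high-lying occupied density of the dipole and that C9 would be its less nucleophilic end, a ranking that is probably mistaken, since the more nucleophilic end of a nitrile ylide is usually the nitrile carbon, here C9. It reasoned that the ketone should polarise the vinyl group, that C7 would be the electrophilic site, and that negative charge would collect at C4 during the attack. From this pairing the forecaster expected C3 to engage C7 at close range, and it expected the contact between C9 and C4 to remain long. The forecaster argued that the orbital gap between the two molecules should be small and that the barrier should therefore be low. It also reasoned that exchanging a pi bond and a high-energy ylide for two sigma bonds should release much energy, and that this release should push the transition state toward the reactant side.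

Geometry is the natural place to begin with the computed results. The optimised saddle point, with the ketone's carbonyl group s-cis to the reacting double bond beside it, shows a C9-C4 distance of 2.57 Å at the transition state. For this contact, the forecast of 2.75 Å for C9-C4 came out 0.18 Å too long. The other new bond is found with a C3-C7 distance of 2.35 Å. The forecast of 2.25 Å for C3-C7 came out 0.10 Å too short, which counts as a hit. At the far end of the path the ring is closed, with a C9-C4 distance of 1.53 Å at the product end of the path and a C3-C7 distance of 1.55 Å.

Before any energy is quoted a convention is needed: energies are given in electronic energy at ωB97X-D/def2-TZVP//B3LYP-D3(BJ)/def2-SVP in the gas phase, unless something else is named, and a barrier is counted from the separated molecules. The geometry level itself yields a barrier of -1.9 kcal/mol in electronic energy above the separated molecules at B3LYP-D3(BJ)/def2-SVP in the gas phase. The 9.5 kcal/mol of electronic energy to distort partner A, the 4.1 kcal/mol of electronic energy to distort partner B and the electronic interaction energy of -15.5 kcal/mol between them add up to the barrier of -1.9 kcal/mol in electronic energy above the separated molecules at B3LYP-D3(BJ)/def2-SVP in the gas phase. The frontier orbitals give a further view of the pair, in that the gap from the HOMO of partner A to the LUMO of partner B at B3LYP-D3(BJ)/def2-SVP, 4.1 eV, is smaller than the gap from the HOMO of partner B to the LUMO of partner A at B3LYP-D3(BJ)/def2-SVP, 6.3 eV. With the refined single-point energy the calculation arrives at a barrier of 2.2 kcal/mol in electronic energy above the separated molecules at ωB97X-D/def2-TZVP//B3LYP-D3(BJ)/def2-SVP in the gas phase. On the height of this climb, the blind forecast of 7.0 kcal/mol for the barrier in electronic energy above the separated molecules at ωB97X-D/def2-TZVP//B3LYP-D3(BJ)/def2-SVP in the gas phase came out 4.8 kcal/mol too high. The ring closure as a whole comes with a reaction energy of -74.3 kcal/mol in electronic energy between the separate, relaxed molecules of the two sides at ωB97X-D/def2-TZVP//B3LYP-D3(BJ)/def2-SVP in the gas phase.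

What remains is the position of the saddle point along the path, and this is a matter of bond orders and charges. On their definition, the charges are IAO charges and the bond orders are of Wiberg's kind, in the IAO basis, at B3LYP-D3(BJ)/def2-SVP. Electron density has moved between the molecules: partner A has given up 0.16 e of charge at the transition state. For the individual bonds, C9-C4 has made 16% of its change in bond order at the transition state, and C3-C7 has made 27% of its change in bond order. In the calculation, the two forming bonds have made 22% of their change in bond order on average. As to where that places the saddle point, the blind forecast that the transition state would be early holds: the transition state is early.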